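`CO[C:8]1=[C:3](c2ncco2)[CH2:1][C:2](=O)[O:5][CH2:4]1`

A: On C8 sits a methoxy group, and on C3, its double-bond partner in the ring, sits an oxazole ring. C1 and C4 are ring methylene carbons, and C2 is the ring carbonyl carbon, joined to O5.

B: What does the step do to that ring?

A: Drawn in full, it reads `CO[C:8]1=[C:3](c2ncco2)[CH2:1][C:2](=O)[O:5][CH2:4]1>>CO[C:8]([C:3](c1ncco1)=[CH2:1])=[CH2:4].O=[C:2]=[O:5]`. The step drawn here, read from left to right, is a retro-hetero-Diels-Alder loss of carbon dioxide from a 3,6-dihydro-2-pyranone to a diene.

B: Which bonds change?

A: C1-C2 and C4-O5 break. C1-C3 and C8-C4 rise to double bonds, O5-C2 also rises to a double bond, and C3-C8 drops to a single bond. C2 and O5 leave as carbon dioxide, and C1, C3, C8 and C4 remain as the diene.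

B: What would one expect from the structures alone?

A: The forecaster reasoned that two bonds must stretch before the new double bonds develop. It thought the carbon-oxygen bond easier to stretch than a plain carbon-carbon bond. It expected the stability of carbon dioxide to bring the barrier below that of an all-carbon ring. It expected the methoxy group to stabilize positive character at C8 and the oxazole ring to accept negative character. For the reaction energy the forecaster reasoned that the lost single bonds and the gained double bonds should roughly balance. It expected the conjugation of the product diene to tip this slightly downhill.

B: How high is the climb?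

A: Barriers are counted from the reactant at its lowest located minimum; unless something else is named they are given in electronic energy, in the gas phase, at ωB97M-V/def2-TZVP//B3LYP-D3(BJ)/def2-SVP. The calculation finds a barrier of 48.7 kcal/mol in electronic energy above the reactant at its lowest located minimum at ωB97M-V/def2-TZVP//B3LYP-D3(BJ)/def2-SVP in the gas phase. The blind forecast of 47.0 kcal/mol for the barrier in electronic energy above the reactant at its lowest located minimum at ωB97M-V/def2-TZVP//B3LYP-D3(BJ)/def2-SVP in the gas phase came out 1.7 kcal/mol too low, which counts as a hit.

B: That is the bare electronic number. What comes with zero-point energy?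

A: The step then shows a barrier of 45.9 kcal/mol in electronic energy with zero-point energy above the reactant at its lowest located minimum at ωB97M-V/def2-TZVP//B3LYP-D3(BJ)/def2-SVP in the gas phase.

B: And the enthalpy of activation?

A: The enthalpy of activation is the heat content of the saddle point minus that of the reactant, with zero-point and thermal energy included. Here the step has a barrier of 46.0 kcal/mol in enthalpy above the reactant at its lowest located minimum at ωB97M-V/def2-TZVP//B3LYP-D3(BJ)/def2-SVP in the gas phase.

B: Free energy?

A: The harmonic treatment yields a barrier of 45.7 kcal/mol in free energy (harmonic, 1 atm) above the reactant at its lowest located minimum at ωB97M-V/def2-TZVP//B3LYP-D3(BJ)/def2-SVP in the gas phase. Going from electronic energy to free energy (harmonic, 1 atm) at B3LYP-D3(BJ)/def2-SVP in the gas phase lowers the barrier, counted from the reactant at its lowest located minimum, by 2.9 kcal/mol.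

B: What about the low modes and the standard state?

A: The treatment after Grimme yields a barrier of 45.8 kcal/mol in free energy (low modes after Grimme, 1 atm) above the reactant at its lowest located minimum at ωB97M-V/def2-TZVP//B3LYP-D3(BJ)/def2-SVP in the gas phase. Moving the standard state gives a barrier of 45.7 kcal/mol in free energy (harmonic, 1 M) above the reactant at its lowest located minimum at ωB97M-V/def2-TZVP//B3LYP-D3(BJ)/def2-SVP in the gas phase. Both changes at once give a barrier of 45.8 kcal/mol in free energy (low modes after Grimme, 1 M) above the reactant at its lowest located minimum at ωB97M-V/def2-TZVP//B3LYP-D3(BJ)/def2-SVP in the gas phase.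

B: Where does the step lead?

A: The path ends with a reaction energy in electronic energy between the minima at the two ends of the path at ωB97M-V/def2-TZVP//B3LYP-D3(BJ)/def2-SVP in the gas phase that comes to -5.4 kcal/mol. The geometry method gives a reaction energy in electronic energy between the minima at the two ends of the path at B3LYP-D3(BJ)/def2-SVP in the gas phase that comes to -4.9 kcal/mol. The separated molecules show a reaction energy in electronic energy between the separate, relaxed molecules of the two sides at ωB97M-V/def2-TZVP//B3LYP-D3(BJ)/def2-SVP in the gas phase that comes to -1.3 kcal/mol. For the overall energy of the step, the blind forecast of -4.0 kcal/mol for the reaction energy in electronic energy between the separate, relaxed molecules of the two sides at ωB97M-V/def2-TZVP//B3LYP-D3(BJ)/def2-SVP in the gas phase came out 2.7 kcal/mol too low.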